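Student: What changes between the two sides of `COc1ccc(/[C:1](=[N:5]\C)[O:8][C:2](C)=O)cc1>>COc1ccc([C:1]([N:5](C)[C:2](C)=O)=[O:8])cc1`, atom by atom?

Tutor: Start with what sits on the reacting atoms. C1 bears a para-methoxyphenyl ring, N5 bears a methyl group, and C2 is the carbonyl carbon of an acetyl group. The step drawn here, read from left to right, is a Mumm rearrangement. The molecule on the left, `C/[N:5]=[C:1](/[O:8][C:2](C)=O)c1ccc(OC)cc1`, is an isoimide. In it, C1 is double-bonded to N5 and single-bonded to O8, and O8 carries the acetyl group. Across that carbon-nitrogen double bond, the drawing places the methyl group on N5 trans to O8. Follow the chain of four atoms N5, C1, O8 and C2: N5 and C2 stand at its two ends, with no bond between them on this side. The molecule on the right, `COc1ccc([C:1](=[O:8])[N:5](C)[C:2](C)=O)cc1`, is an imide and an isomer of the one on the left. Here the acetyl group is bound to N5, and O8 is a carbonyl oxygen bound to C1 alone. N5 has three single bonds and no double bond. Two bonds account for the transfer of the acetyl group. The new bond is N5-C2, which forms between the two ends of the chain. The bond that is gone is O8-C2, which breaks at the other side of C2. At C1, the bond C1-O8 rises to a double bond. The bond C1-N5 drops to a single bond.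

Both reaction energies are differences between the reactant and the product, each at its lowest located minimum, product side less reactant side; a single level serves throughout, B3LYP-D3(BJ)/def2-SVP in the gas phase, for geometries and harmonic frequencies too; in this class one molecule becomes another; each species counts as an ideal gas at 1 atm, 298.15 K. This step's reaction energy: -19.4 kcal/mol in electronic energy, -17.4 kcal/mol in free energy; the correction is +2.0 kcal/mol. +1.3 kcal/mol is the entropy term by itself: with the count of molecules unchanged, translation carries over and rotation nearly so; zero-point energy and thermal enthalpy make up the other +0.7 kcal/mol of the correction. For the 14,077 computed steps of whatever class in which one molecule becomes another, the largest with 26 non-hydrogen atoms, the median correction is 0.0 kcal/mol, four in five from -1.7 kcal/mol to +2.8 kcal/mol; a step of an unknown class can go by its electronic reaction energy alone, give or take 2.8 kcal/mol. Within the class, over 147 counted steps, the correction has its median at +1.7 kcal/mol; +1.0 kcal/mol to +2.3 kcal/mol holds four of five; this step lies inside that range. To estimate the reaction energy in free energy of a further step of this class, add 1.7 kcal/mol to its electronic reaction energy and allow 0.7 kcal/mol (how far that range reaches from its median); neither margin says how accurate a reaction energy is at this level: each measures the spread of the correction. Worked on this step, the rule by the count of molecules keeps -19.4 kcal/mol; computed: -17.4 kcal/mol; 2.0 kcal/mol apart, inside the count's margin of 2.8 kcal/mol. With the class's median instead, -19.4 kcal/mol plus 1.7 kcal/mol makes -17.7 kcal/mol, 0.3 kcal/mol away from the computed -17.4 kcal/mol, inside the class's margin of 0.7 kcal/mol; the nearer estimate is the class's.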